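`C=[N:3][C:1](C)(C)[CH2:8][O:6]C`

Look first at what sits on the two carbons that matter. C1 carries two methyl groups and the imine nitrogen N3. Its neighbour C8 is a plain methylene that carries the methoxy oxygen O6. The step as drawn is `C=[N:3][C:1](C)(C)[CH2:8][O:6]C>>C=[N:3][CH2:8][C:1](C)(C)[O:6]C`. Two bonds form, C8-N3 and C1-O6, and two break, C8-O6 and C1-N3, so nitrogen and oxygen trade carbons. The reacting atoms C1, C8, N3 and O6 form a ring of four atoms at the transition state.

From these structures alone, the forecaster reasoned that two strong sigma bonds would have to weaken at once. It expected the barrier to stand above those of ordinary substitutions. The forecaster argued that N3 should lean over toward the open methylene C8 because the imine nitrogen carried a lone pair. C1 should then bear positive character while O6 swung in, and the forecaster expected C1-O6 to form after C8-N3. To the forecaster, the path would run through two stages, a nitrogen-bridged one and then the oxygen transfer. The forecaster judged the swap roughly thermoneutral, so the saddle should sit about midway.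

For the path itself, barriers are counted from the minimum at the reactant end of the path; unless something else is named they are given in electronic energy, in the gas phase, at B3LYP-D3(BJ)/def2-SVP. The bond orders are of Wiberg's kind, in the IAO basis and the charges are IAO charges. For C8-O6 and C1-N3 in the calculation, at 1% of the stretch of the path in which the bonds change the electronic energy at B3LYP-D3(BJ)/def2-SVP in the gas phase is 28.9 kcal/mol above the minimum at the reactant end of the path, with C8-N3 at 2.44 Å (bond order 0.02), C1-O6 at 2.34 Å (0.03), C8-O6 at 1.43 Å (0.94), C1-N3 at 1.83 Å (0.83).

Where does the transition state lie? The transition state lies at 51% of the stretch of the path in which the bonds change. The blind forecast that the transition state would be central holds: the four forming and breaking bonds have made 49% of their change in bond order at the transition state, on average: by that measure (under 40% early, over 60% late) it is central; where it lies on the way, in per cent of the stretch, is another measure.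

How high is the saddle? The calculation finds a barrier in electronic energy above the minimum at the reactant end of the path at ωB97M-V/def2-TZVP//B3LYP-D3(BJ)/def2-SVP in the gas phase that comes to 98.4 kcal/mol. The optimised path itself carries a barrier in electronic energy above the minimum at the reactant end of the path at B3LYP-D3(BJ)/def2-SVP in the gas phase that comes to 92.4 kcal/mol. The blind forecast of 52.0 kcal/mol for the barrier in electronic energy above the minimum at the reactant end of the path at B3LYP-D3(BJ)/def2-SVP in the gas phase was 40.4 kcal/mol too low.

Do the bonds change together or one after the other? Along the path C1-N3 changes before C1-O6. Around N3, along the path C8-N3 lags behind C1-N3. The blind forecast that the path would run in two stages does not hold: along the path the bonds change in one stage. On the sequence of the two new bonds, the forecast that C8-N3 would change before C1-O6 along the path has the numbers leaning in its favour: they put C8-N3 ahead past the saddle, though not by enough on every measure for a firm call.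

Turning to C8-N3 and C1-O6 on the far side of the saddle, at 75% of the stretch of the path in which the bonds change the electronic energy at B3LYP-D3(BJ)/def2-SVP in the gas phase is 66.9 kcal/mol above the minimum at the reactant end of the path, with C8-N3 at 1.82 Å (bond order 0.76), C1-O6 at 1.94 Å (0.62), C8-O6 at 2.13 Å (0.08), C1-N3 at 2.39 Å (0.03). Even so, at 75% of that stretch the path is not yet at its end: the energy there lies 67.3 kcal/mol above the minimum at the product end of the path. Overall, the swap of nitrogen and oxygen has a reaction energy in electronic energy between the minima at the two ends of the path at B3LYP-D3(BJ)/def2-SVP in the gas phase that comes to -0.4 kcal/mol.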